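Here is my step, `COC[C@]1(C(=O)OC)C[C@:6]2(C)[N:1]=[N:5][C@H:2]1[N:8]=[N:7]2>>COC[C@]1(C(=O)OC)C[C:6](C)=[N:1][N:5]=[CH:2]1.[N:8]#[N:7]`: how high is its barrier, and what does its transition state look like?

The forecaster pictured a cage with bridgeheads C6 and C2 and three two-atom bridges between them. It reasoned that the bridge of N7 and N8 would leave as dinitrogen.

The step drawn here, read from left to right, is a retro-Diels-Alder loss of dinitrogen from the bicyclic adduct of an azine and an alkene.

Let us read the drawing slowly, the way you would with a pencil in your hand. C6 carries a methyl group, and C2 carries a hydrogen. The ester and methoxymethyl groups sit on the quaternary carbon of the saturated bridge. C6-N7 and N8-C2 break, and N7 and N8 leave as dinitrogen. C6-N1 rises to a double bond, C2-N5 rises to a double bond, and N5-N1 drops to a single bond. The organic product is a six-membered ring.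

Now follow the forecaster from there. It reasoned that the triple bond of dinitrogen would give the step a large driving force. It concluded that so exothermic a step should have an early transition state. The forecaster judged C6-N7 to be the weaker bond, since it saw a fully substituted carbon at C6. It expected that bond to be the longer of the two at the transition state, with N8-C2 a little shorter. The forecaster reasoned that the stable products would ease the climb, but it reasoned that two sigma bonds would still have to lengthen against the restoring force of the cage.

With that in mind, we can turn to the calculation, and one convention comes along. Energies are given in electronic energy at ωB97M-V/def2-TZVP//B3LYP-D3(BJ)/def2-SVP in the gas phase, unless something else is named, and a barrier is counted from the minimum at the reactant end of the path.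

The calculation locates a saddle point with a single imaginary frequency of 521i cm-1. Begin with the geometry, which is the easiest thing to picture. The cage starts with C6-N7 at 1.49 Å at the reactant end of the path and N8-C2 at 1.48 Å. Take the two breaking bonds one at a time from here. The saddle point has C6-N7 at 1.82 Å at the transition state. The forecast of 2.02 Å for C6-N7 is 0.20 Å longer than the calculated value. Its partner stands with N8-C2 at 1.79 Å. The forecast of 1.96 Å for N8-C2 is 0.17 Å longer than the calculated value.

Distances are one measure, and the bonding itself is another. For the bonding, bond orders are Wiberg bond orders in the IAO basis and charges are IAO charges, at B3LYP-D3(BJ)/def2-SVP. The two breaking bonds show a bond order of 0.55 for C6-N7 at the transition state and a bond order of 0.59 for N8-C2. Around the remaining ring we find a bond order of 1.25 for C6-N1, a bond order of 1.27 for C2-N5 and a bond order of 1.55 for N5-N1. The departing pair of nitrogens has a bond order of 2.33 for N7-N8.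

Look at those same two nitrogen atoms for their charges as well. They carry a charge of -0.11 e on N7 at the reactant end of the path and a charge of -0.12 e on N8. The same two atoms then carry a charge of -0.05 e on N7 at the transition state and a charge of -0.05 e on N8.

Now you can ask how far along the step stands at its saddle point. C6-N7 stands at 42% of its change in bond order, and N8-C2 stands at 40% of its change in bond order. On average the two breaking bonds stand at 41% of their change in bond order. The blind forecast that the transition state would be early does not hold: this is a central transition state.

The vibration that carries the molecule across the saddle point tells us about the two bonds as well. C6-N7 makes up 51% of the stretching of the two breaking bonds in the imaginary mode, and N8-C2 makes up 49% of the stretching of the two breaking bonds in the imaginary mode. At the transition state, C6-N7 and N8-C2 are about equally far along, and along the path C6-N7 and N8-C2 change together. Along the path the bonds change in one stage.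

That leaves the energies, which were the start of your question. The whole step comes with a reaction energy of -38.8 kcal/mol in electronic energy between the minima at the two ends of the path at ωB97M-V/def2-TZVP//B3LYP-D3(BJ)/def2-SVP in the gas phase. For the climb, the calculation gives a barrier in electronic energy above the minimum at the reactant end of the path at ωB97M-V/def2-TZVP//B3LYP-D3(BJ)/def2-SVP in the gas phase that comes to 11.7 kcal/mol. The blind forecast of 23.0 kcal/mol for the barrier in electronic energy above the minimum at the reactant end of the path at ωB97M-V/def2-TZVP//B3LYP-D3(BJ)/def2-SVP in the gas phase lies 11.3 kcal/mol over the calculated value.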